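`F[C:8]([CH:7]=[CH2:3])=[CH2:4].COC(=O)[C:6](F)=[CH2:2]`

What can be read off the drawings before anything is calculated? The diene `[CH2:3]=[CH:7][C:8](=[CH2:4])F` bears a fluorine on C8, and its two ends, C3 and C4, meet the two carbons of an alkene that carries an ester group. C3-C2 and C4-C6 are the two new bonds. In both members the reacting atoms form a ring of six atoms, on an exo path, with the ester carbonyl s-cis to the C2-C6 double bond. C6 holds the ester group and one halogen: the fluoro member has `[CH2:2]=[C:6](F)C(=O)OC` as its alkene, the chloro member `[CH2:2]=[C:6](Cl)C(=O)OC`. That halogen is the one change, and it stands directly on C6, an atom that takes up a new bond.

What should a halogen on that carbon do? The forecaster reasoned that it would pull electron density away inductively and would also push lone pairs back into the double bond. It reasoned that fluorine would do both strongly, and that its donation would largely cancel its withdrawal. The forecaster judged that chlorine would donate poorly and would stabilise the charge developing at C6. The forecaster concluded that the chloro member would have the lower barrier. It guessed a size for the gap as well.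

Unless something else is named, an energy here is an electronic energy at ωB97M-V/def2-TZVP on geometries from B3LYP-D3(BJ)/def2-SVP in the gas phase, and a barrier is counted from the separated molecules. As to the direction of the effect, the blind forecast that the chloro member would have the lower barrier holds: the barrier in electronic energy above the separated molecules at ωB97M-V/def2-TZVP//B3LYP-D3(BJ)/def2-SVP in the gas phase for the chloro member, 19.1 kcal/mol, is lower than that for the fluoro member, 20.2 kcal/mol. The blind forecast of 1.5 kcal/mol for the gap by which the chloro member would lie below the other, both barriers taken in electronic energy above the separated molecules at ωB97M-V/def2-TZVP//B3LYP-D3(BJ)/def2-SVP in the gas phase, came out 0.4 kcal/mol too large, which counts as a hit. Between the two members, the barrier in electronic energy above the separated molecules at ωB97M-V/def2-TZVP//B3LYP-D3(BJ)/def2-SVP in the gas phase of the chloro member lies 1.1 kcal/mol below that of the fluoro member. What has to be known now is what the transition states look like. Bond orders are Wiberg bond orders in the IAO basis, at B3LYP-D3(BJ)/def2-SVP. For a start, the transition state is early in both members.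

The halogen stands on C6. The bond to ask about then is C4-C6. In the optimised structures, C4-C6 at the transition state of the chloro member, 2.52 Å, is longer than that bond at the transition state of the fluoro member, 2.43 Å. And C3-C2, at the other end of the alkene? The computed geometries have it that C3-C2 at the transition state of the chloro member, 2.05 Å, is shorter than that bond at the transition state of the fluoro member, 2.11 Å. How do the two new bonds compare inside one transition state? C4-C6 at the transition state of the fluoro member, 2.43 Å, is longer than C3-C2, 2.11 Å, and C4-C6 at the transition state of the chloro member, 2.52 Å, is longer than C3-C2, 2.05 Å. For the chloro member, at the transition state of the chloro member, C3-C2 is further along than C4-C6. The two members are about the same in the share of its change in bond order that C3-C2 has made and the share of its change in bond order that C4-C6 has made, all at the transition state.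

Where does the step end? The products are the rings `COC(=O)[C@@]1(F)CCC=C(F)C1` and `COC(=O)[C@@]1(Cl)CCC=C(F)C1`, and the reaction energy in electronic energy between the separate, relaxed molecules of the two sides at ωB97M-V/def2-TZVP//B3LYP-D3(BJ)/def2-SVP in the gas phase for the fluoro member, -49.2 kcal/mol, and that for the chloro member, -49.1 kcal/mol, are about the same. What of a second level of theory? In the calculation, the barrier in electronic energy above the separated molecules at B3LYP-D3(BJ)/def2-SVP in the gas phase for the fluoro member, 13.6 kcal/mol, is higher than that for the chloro member, 12.1 kcal/mol.

And the C4-C6 distance at the transition state: does it go along with the barrier?

In this pair the lower barrier in electronic energy above the separated molecules at ωB97M-V/def2-TZVP//B3LYP-D3(BJ)/def2-SVP in the gas phase goes with the longer C4-C6 distance at the transition state.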